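The bonds that have to be broken in `COC[C@@H]1[C@@H](C(=O)OC)[C@H:5]2[CH:2]=[CH:9][C@@H:4]1[N:8]=[N:3]2>>COC[C@@H]1[C@@H](C(=O)OC)[CH:5]=[CH:2][CH:9]=[CH:4]1.[N:8]#[N:3]` are C4-N8 and N3-C5, and no pair of atoms that is unbonded on the left becomes bonded on the right.

The step drawn here, read from left to right, is a retro-Diels-Alder loss of dinitrogen from the bicyclic adduct of an azine and an alkene.

The reactant is a bridged bicycle with C4 and C5 as its bridgeheads. Three bridges of two atoms each join these bridgeheads: N8 and N3, linked by a double bond; C9 and C2, also linked by a double bond; and a pair of saturated ring carbons. Any two of the bridges, with C4 and C5, make up a six-membered ring, and the drawing holds three such rings. Each bridgehead carries one hydrogen, and each is a stereocentre as drawn. C2 and C9 carry one hydrogen each, and N8 and N3 carry no substituent.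

The substituents of the molecule stand on the saturated bridge, next to the reacting atoms. The ring carbon bonded to C4 bears a methoxymethyl group, and the ring carbon bonded to C5 bears a methyl ester group. The carbonyl carbon of the ester thus stands two bonds from C5, and the methylene carbon of the methoxymethyl group stands two bonds from C4.

The two broken bonds release N8 and N3 as dinitrogen, and N8-N3 rises to a triple bond. In the same step, C4-C9 rises to a double bond, C5-C2 rises to a double bond, and C2-C9 drops to a single bond. The product left behind is a cyclohexadiene, whose diene unit runs through C5, C2, C9 and C4. Its remaining two ring atoms are the saturated carbons of the former bridge, still bonded to each other and still bearing the methyl ester and methoxymethyl groups. C4 and C5 are alkene carbons in this product, each still carrying its hydrogen.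

A bond's progress is the share made of its change in Wiberg bond order from end to end of the path; the energies, electronic, in the gas phase, at B3LYP-D3(BJ)/def2-SVP, count from the minimum at the reactant end of the path.

This step's barrier is 6.6 kcal/mol and its reaction energy -36.8 kcal/mol.

At the saddle point C4-N8 measures 1.82 Å (bond order 0.59) and N3-C5 measures 1.82 Å (bond order 0.59).

The 376 steps of its class, computed alike, have a median of 39% for how far the two breaking bonds have come at the saddle point, and eight of ten lie between 36% and 42%; here it is 36% on the mean: this step lies at the lower edge of that span, within a point of its end.

Up to a reaction energy of -35.3 kcal/mol, their median, these steps make up the more downhill half, with saddle points at a median of 38%; the other half at 39%: within a point of each other: in this class the two halves do not part; this step is of the more downhill half.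

Three classes, computed alike and ordered by their median reaction energies, each with that median and, behind it, the median of how far the bonds have come at its saddle points: this step's own class, 376 steps: -35.3 kcal/mol, 39%; 511 steps of the kind a 1,3-dipolar cycloaddition of a sulfine (a thiocarbonyl oxide) to an alkene: -32.1 kcal/mol, 37%; 237 steps of the kind a loss of carbon dioxide from a 1,3,4-oxathiazol-2-one to a nitrile sulfide: +8.3 kcal/mol, 62%.

Eight of ten or more of the steps of this step's class keep within 3 points of its median; allow for as much on a next step of the class. At the more reliable ωB97M-V/def2-TZVP the median reaction energy for the 1,3-dipolar cycloaddition of a sulfine to an alkene would be about -28 kcal/mol in place of -32.1 kcal/mol. At ωB97M-V/def2-TZVP the median reaction energy for the loss of carbon dioxide from a 1,3,4-oxathiazol-2-one to a nitrile sulfide would be about +17 kcal/mol in place of +8.3 kcal/mol.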